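The question is which bonds change in the step `BrC1(Br)CC(=[S:2])C1.CC(C)[C:5](=[O:3])[O:6][OH:7]>>BrC1(Br)CC(=[S:2]=[O:7])C1.CC(C)[C:5]([OH:3])=[O:6]`, in what sequence, and how high the barrier stands.

The thiocarbonyl compound is built on a four-membered carbon ring, and one ring carbon bears two bromine atoms. S2 is doubly bonded to the ring carbon across from that dibromo carbon. In the peracid, C5 carries an isopropyl group, is doubly bonded to O3 and is singly bonded to O6. O6 is joined to O7, and O7 bears H7. Reading the two sides of the drawing, S2-O7 forms and H7-O3 forms, while O7-H7 breaks and O7-O6 breaks. On the acid side, O6-C5 rises to a double bond and C5-O3 drops to a single bond. As drawn, from left to right, this step is an oxidation of a thiocarbonyl compound at sulfur to a sulfine (a thiocarbonyl oxide) by a peracid.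

The forecaster reasoned that the sulfur would attack O7 as a strong nucleophile. It argued that energies counted from a pre-formed complex would give a low barrier for such a transfer. The forecaster expected the weak bond O7-O6 to yield first, with S2-O7 still long at that stage. The forecaster judged that a strong nucleophile and a strongly exothermic reaction would place the transition state early. The proton H7 should stay on O7 until the heavy atoms had reorganised. It should then slide to O3 with no second barrier. The path would thus run in two stages, oxygen transfer and then proton relay.

The level is B3LYP-D3(BJ)/def2-SVP in the gas phase, the energies are given in electronic energy and a barrier is counted from the complex of the two partners, unless something else is named. By bond order is meant the Wiberg bond order in the IAO basis, by charge the IAO charge. The distance to watch is S2-O7: 2% of the way along the stretch of the path in which the bonds change, the electronic energy at B3LYP-D3(BJ)/def2-SVP in the gas phase lies 8.7 kcal/mol above the complex of the two partners; S2-O7 measures 2.61 Å (bond order 0.06), H7-O3 measures 1.79 Å (0.09), O7-H7 measures 0.99 Å (0.75), O7-O6 measures 1.45 Å (0.92).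

Where does the transition state lie? The transition state is reached at 52% of the stretch of the path in which the bonds change.

How high is that saddle point? The calculation finds a 24.6 kcal/mol barrier above the complex of the two partners, in electronic energy at ωB97M-V/def2-TZVP//B3LYP-D3(BJ)/def2-SVP in the gas phase. The path's own barrier is an 18.8 kcal/mol barrier above the complex of the two partners, in electronic energy at B3LYP-D3(BJ)/def2-SVP in the gas phase. The blind forecast of 10.0 kcal/mol for the barrier in electronic energy above the complex of the two partners at B3LYP-D3(BJ)/def2-SVP in the gas phase came out 8.8 kcal/mol too low. On the position of the saddle point, the blind forecast that the transition state would be early holds: early or late is judged here by the bond orders: on average the four forming and breaking bonds have come 31% of their way at the transition state (early under 40%, late over 60%), which makes it early; the place on the way, in per cent of the stretch, is a second measure.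

Do the bonds change together or one after the other? Along the path S2-O7 changes before O7-H7. Along the path O7-O6 changes before O7-H7. Along the path H7-O3 and O7-H7 change together. The blind forecast that O7-O6 would change before S2-O7 along the path stays open: the calculation does not settle it. As for the shape of the path, the forecast that the path would run in two stages does not hold: the path runs in one stage.

The bond to look at now is H7-O3: 73% of the way along the stretch of the path in which the bonds change, the electronic energy at B3LYP-D3(BJ)/def2-SVP in the gas phase lies 15.2 kcal/mol above the complex of the two partners; S2-O7 measures 1.87 Å (bond order 0.77), H7-O3 measures 1.54 Å (0.23), O7-H7 measures 1.06 Å (0.63), O7-O6 measures 2.09 Å (0.23). The point at 73% of that stretch is not the path's end: its energy stands 55.7 kcal/mol above the minimum at the product end of the path. The calculation gives a reaction energy that comes to -40.5 kcal/mol between the minima at the two ends of the path, in electronic energy at B3LYP-D3(BJ)/def2-SVP in the gas phase. Oxidised sulfur needs a larger basis than def2-SVP. On the same geometries the more reliable ωB97M-V/def2-TZVP gives this step a reaction energy of -51.9 kcal/mol.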